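`CCCCCCC[C:4](CC)=[O:6].[IrH+:7]<-1<-2<-3<-45(<-[c]6(C)[c]1([c]2(C)[c-]3(C)[c]64C)C)<-[NH2:3]CC[N:5]5S(=O)(C)=O`

The organic partner is a ketone, with C4 carrying an ethyl group and a heptyl group and doubly bonded to O6, and it is drawn as a separate molecule beside an iridium complex that holds H7 on Ir7 and H3 on N3. The step, ketone and iridium hydride complex on the left, alcohol and iridium amido complex on the right, reads `CCCCCCC[C:4](CC)=[O:6].[IrH+:7]<-1<-2<-3<-45(<-[c]6(C)[c]1([c]2(C)[c-]3(C)[c]64C)C)<-[NH2:3]CC[N:5]5S(=O)(C)=O>>CCCCCCC[C@@H:4](CC)[OH:6].[Ir+:7]<-1<-2<-3<-45([NH:3]CC[N:5]5S(C)(=O)=O)<-[c-]5([c]4(C)[c]1(C)[c]3(C)[c]52C)C`. The step is the reduction of a carbonyl group by an iridium hydride and the amine bound beside it. An arrow in the drawing marks a ligand atom that lends electrons to the metal, and arrows from neighbouring carbons stand together for one side-on hold. Both geometries and energies rest on OrbMol v2, a neural network potential. In the starting complex Ir7 holds pentamethylcyclopentadienyl and a mesylated ethylenediamine. Ir7, N3, N5 and the ethylene bridge between the nitrogens form a chelate ring, and the sulfonyl group sits on N5. What charge does the complex carry as drawn? The charges drawn on the metal and on its ring cancel, and the complex is neutral. Does the ketone stand alone at either end of the step? At the start and at the end the two drawn molecules lie together as one complex. Which atoms change partners? As the drawing has it, C4-H7 and O6-H3 form, and Ir7-H7 and N3-H3 break. The product is an alcohol with the ethyl and heptyl groups on C4 and one configuration drawn at that carbon, while the metal fragment keeps N3 and N5 in its chelate ring.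

How far has each hydrogen travelled at the transition state? The hydride still bridges metal and carbon at the saddle point, nearer to carbon, while the proton is on the move. Ir7-H7 goes from 1.59 Å in the first minimum to 1.84 Å at the saddle, and C4-H7 is 1.27 Å in the transition state and 1.10 Å in the second minimum. In the first minimum N3-H3 is 1.02 Å, at the saddle point 1.21 Å, and in the second minimum O6-H3 measures 0.97 Å. No length is given for O6-H3 in the transition state, where the method is less sure. What happens to the carbonyl unit along the way? O6-C4 is 1.22 Å in the first minimum, 1.33 Å in the transition structure and 1.42 Å in the second minimum. How do the metal and its nitrogens respond? Ir7-N3 stands at 2.09 Å at the saddle, against 2.14 Å in the first minimum and 1.97 Å in the second minimum, and Ir7-N5 runs from 2.13 Å through 2.10 Å at the saddle point to 2.02 Å. How straight are the paths of the two hydrogens at the transition state? The angle Ir7-H7-C4 measures 155° in the transition state, and the angle N3-H3-O6 is 166° at the saddle.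

OrbMol v2 imitates ωB97M-V/def2-TZVPD; a small network trained at that level on like steps corrected the electronic energies. What does the passage from ketone to alcohol cost, and where does it finish? Counting starts at the starting minimum, with gas-phase electronic energy. The reduction crosses a 20.9 kcal/mol barrier. Just one starting conformer and arrangement of the partners was followed. The step ends 5.0 kcal/mol above its start. Zero-point energy is missing from the electronic energies, while a hydrogen moves in this step. This is one step of the cycle, from a complex taken as already formed.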